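`C[S@:1](=[O:4])[C:7](C)(C)[CH2:2]C1CCC1`

Groups first: S1 bears a methyl group and O4, C7 next to it bears two methyl groups, and C2 bears the cyclobutyl group, H2 and one further hydrogen: `C[S@:1](=[O:4])[C:7](C)(C)[CH2:2]C1CCC1>>C[S:1][OH:4].C[C:7](C)=[CH:2]C1CCC1`. The step drawn here, read from left to right, is a sulfoxide syn elimination. The reactant, `C[S@:1](=[O:4])[C:7](C)(C)[CH2:2]C1CCC1`, is a sulfoxide with S1 drawn as a stereocentre, and C7 stands between S1 and C2. O4 is drawn double-bonded to S1. Two bonds break, H2-C2 and C7-S1. One bond forms, H2-O4, as H2 passes from C2 to O4. C2-C7 rises to a double bond. One product, `C[S:1][OH:4]`, is a sulfenic acid, in which S1 has two neighbours, the methyl carbon and O4, and O4 is singly bonded to S1 and carries the former H2. The other product, `C[C:7](C)=[CH:2]C1CCC1`, is an alkene, with the two methyl groups on C7 at one end of the double bond and the cyclobutyl group on C2 at the other. As its zero a barrier has the reactant at its lowest located minimum; barriers are told in electronic energy, at B3LYP-D3(BJ)/def2-SVP; the structures are the gas-phase ones throughout, and a solvent model is laid on them in single-point calculations. The barrier of this step is 24.6 kcal/mol in a conductor-like polarizable continuum model of acetonitrile, 23.6 kcal/mol in the SMD (solvation model based on density) continuum model of acetonitrile: a change of -1.0 kcal/mol. Looking at all 117 counted steps of this class, the shifts centre on a median of -0.7 kcal/mol, with eight of ten inside -1.0 kcal/mol to -0.4 kcal/mol; this step is not one of the counted; it lies at the lower edge of that span. For a further step that belongs to this class, the barrier in the SMD model of acetonitrile is estimated as the one in the conductor-like model of acetonitrile less 0.7 kcal/mol; that estimate has a margin of 0.3 kcal/mol, the span's greatest distance from the median; that margin is on the change of model alone. With this step's own numbers the rule reads 24.6 kcal/mol less 0.7 kcal/mol, or 23.9 kcal/mol; the barrier computed in the SMD model of acetonitrile is 23.6 kcal/mol, a distance of 0.3 kcal/mol, inside the margin; without the 0.7 kcal/mol of the rule the gap is 1.0 kcal/mol. On the same geometries the more reliable ωB97M-V/def2-TZVP puts this step's gas-phase barrier 12.1 kcal/mol higher than B3LYP-D3(BJ)/def2-SVP does.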